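Notes to self, reading the groups straight off the drawing: `C[N-:6][N+:7]#[C:2]C(F)(F)F.CC(=O)N[CH:1]=[CH2:9]>>CC(=O)N[C@@H:1]1[C:2](C(F)(F)F)=[N:7][N:6](C)[CH2:9]1`. In the left-hand reactant, C2 carries the trifluoromethyl group and N6 carries a methyl group. The chain runs C2, N7, N6. C2-N7 is drawn as a triple bond and N6-N7 as a single bond, with a formal plus charge on N7 and a formal minus charge on N6. In the right-hand reactant, C1 and C9 are the two alkene carbons. C1 carries one hydrogen and the nitrogen of the acetamide group, and that nitrogen stands between C1 and the carbonyl carbon. C9 is the methylene end, with two hydrogens and no other group.

Now the ends. The chain has two ends, C2 and N6, and the alkene has two ends, C1 and C9. The product as drawn pairs C2 with C1 and N6 with C9. So the alkene carbon with the acetamide group ends up bonded to the carbon with the trifluoromethyl group, and the methylene end ends up on the nitrogen with the methyl group. Walking round the product gives C1, C2, N7, N6, C9 and back to C1, a five-membered ring. In that ring C2 is doubly bonded to N7, N6 is bonded to three atoms, and the formal charges are gone. Two partners give one ring in this one step. What does the ring closure cost?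

Each number in a solvent rests on single points at the gas-phase geometries, in electronic energy at B3LYP-D3(BJ)/def2-SVP, and is set against the gas phase; the barrier is counted from the complex of the two partners; up to 0.5 kcal/mol counts as about the same. The calculation gives this ring closure a barrier of 12.3 kcal/mol in the gas phase. With the conductor-like model, acetonitrile leaves the barrier unchanged to the tenth of a kcal/mol; toluene leaves it unchanged to the tenth of a kcal/mol: both count as about the same as in the gas phase. With SMD, acetonitrile raises the barrier by 0.4 kcal/mol; toluene raises it by 0.5 kcal/mol: both count as about the same as in the gas phase. Which of the two continuum models is used, the conductor-like one or SMD, moves the barrier by no more than 0.5 kcal/mol for either solvent. C1 is the one stereocentre drawn in the product. Charges are IAO charges. The labelled atoms are C1 and C9, the alkene carbons of the right-hand reactant, and C2, N7 and N6, the chain of the left-hand reactant; C2-C1 and N6-C9 form, C2-N7 drops to a double bond, and C1-C9 drops to a single bond. Signs aside, the labelled atoms bear 0.20 e less charge at the transition state than at the reactant end of the path. Take 100 steps computed alike whose labelled atoms bear over 0.10 e less charge, signs aside, at the transition state: acetonitrile in the conductor-like model lowers the barrier in 31 of them, leaves it about the same in 36 and raises it in 33; this step is among the 36 with about the same barrier; in SMD acetonitrile leaves this step's barrier about the same.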